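The problem: for the rearrangement `C1CC12[CH2:7][N:5]1[CH2:8][C@H:6]21>>C1CC12[CH2:7][C@@H:6]2[N:5]=[CH2:8]`, how high is the barrier, and what are the lengths of C6-C7, C8-C6 and N5-C7 at the transition state? The convention for the answer is this: unless something else is named, an energy here is an electronic energy at ωB97X-D3/def2-TZVP in the gas phase, and a barrier is counted from the reactant as the data set optimised it. The energies at ωB97X-D3/def2-TZVP are those of the data set of Grambow, Pattanaik and Green; the set checked that the motion of the imaginary mode fits the bonds that change and reports no path followed down from the saddle point; bond orders, charges and any energy named at B3LYP-D3(BJ)/def2-SVP are ours, on the data set's geometries.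

What do the drawn structures show? In the reactant `[CH2:8]1[C@H:6]2[N:5]1[CH2:7]C21CC1`, N5 belongs to two small rings. One has three members: N5, C8 and C6. The other has four members: N5, C7, the spiro carbon and C6. The spiro carbon also carries a cyclopropane ring. In the product `[CH2:8]=[N:5][C@H:6]1[CH2:7]C12CC2`, C6, C7 and the spiro carbon make a three-membered carbon ring, and N5 hangs outside that ring on C6.

Which bonds change? C6-C7 forms. C8-C6 breaks. N5-C7 breaks. C8-N5, single in the reactant, rises to a double bond in the product. The reacting atoms N5, C6, C7 and C8 form a ring of four atoms at the transition state.

What would one expect for the geometry? The forecaster pictured an internal displacement in which C6 would attack C7 and push the nitrogen off it. It reasoned that C6 and C7 both hang on the spiro carbon and should therefore sit close from the beginning, so that the new bond would still be long at the saddle point. The three-ring carbon-carbon bond was expected to be stretched there but not severed.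

What does the calculation give for the new bond? It gives C6-C7 at 1.70 Å at the transition state, beside C6-C7 at 1.52 Å in the product as the data set optimised it. On that distance, the blind forecast of 1.95 Å for C6-C7 at the transition state came out 0.25 Å too long.

What of the bond inside the three-membered ring? The calculation gives C8-C6 at 1.47 Å in the reactant as the data set optimised it and C8-C6 at 1.51 Å at the transition state. On this length, the forecast of 2.05 Å for C8-C6 came out 0.54 Å too long.

What of the nitrogen-carbon bond? Here the calculation gives N5-C7 at 1.50 Å in the reactant as the data set optimised it and N5-C7 at 2.14 Å at the transition state.

How far has each bond come? A word on terms: by bond order is meant the Wiberg bond order in the IAO basis, by charge the IAO charge, at B3LYP-D3(BJ)/def2-SVP on the data set's geometries. On the shares of change: C6-C7 stands at 63% of its change in bond order at the transition state, and N5-C7 stands at 73% of its change in bond order. For the remaining bond, C8-C6 stands at 12% of its change in bond order. In comparison, at the transition state, C6-C7 is further along than C8-C6, and at the transition state, C8-C6 is less advanced than N5-C7. The bond to the methylene carbon appears as C8-N5 with a bond order of 1.17 at the transition state.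

Where does the charge sit? The calculation puts -0.31 e on N5 in the reactant as the data set optimised it and -0.47 e on N5 at the transition state.

How high is the barrier? The forecaster reasoned that breaking two single bonds at once should be costly. It thought that the opening of the small rings and the growing imine would pay back part of that cost. The calculation gives a barrier of 73.0 kcal/mol in electronic energy at ωB97X-D3/def2-TZVP in the gas phase (above the reactant as the data set optimised it). On the height, the blind forecast of 38.0 kcal/mol for the barrier in electronic energy at ωB97X-D3/def2-TZVP in the gas phase (above the reactant as the data set optimised it) came out 35.0 kcal/mol too low.

How do the two sides compare? The calculation gives a reaction energy of -6.4 kcal/mol in electronic energy at ωB97X-D3/def2-TZVP in the gas phase (between the two sides as the data set optimised them). For the back reaction it gives a reverse barrier of 79.4 kcal/mol in electronic energy at ωB97X-D3/def2-TZVP in the gas phase (above the product as the data set optimised it).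

Answer: a barrier of 73.0 kcal/mol in electronic energy at ωB97X-D3/def2-TZVP in the gas phase (above the reactant as the data set optimised it); C6-C7 at 1.70 Å and C8-C6 at 1.51 Å and N5-C7 at 2.14 Å at the transition state.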